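Reading the drawing first: `Fc1c(F)c(F)c([N:4]=[N+:8]=[N-:3])c(F)c1F.C[C:6]1=[C:9](C)C(=O)OC1=O>>C[C@:6]12C(=O)OC(=O)[C@@:9]1(C)[N:3]=[N:8][N:4]2c1c(F)c(F)c(F)c(F)c1F`. On the alkene `C[C:6]1=[C:9](C)C(=O)OC1=O`, C6 and C9 each carry a methyl group and a carbonyl carbon of the anhydride ring. On the azide `[N-:3]=[N+:8]=[N:4]c1c(F)c(F)c(F)c(F)c1F`, N3 is the bare end, N8 the middle nitrogen, and N4 bears the aryl ring. N4-C6 and N3-C9 form, and the product has a new five-membered ring fused to the anhydride. The pair differs in one group, the aryl on N4: pentafluorophenyl here, with fluorines on both ortho carbons, against 4-chlorophenyl in `[N-:3]=[N+:8]=[N:4]c1ccc(Cl)cc1`, with its chlorine para to N4. That group sits directly on an atom of a forming bond.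

The forecaster reasoned that the two carbonyl groups would pull density out of the alkene. It reasoned that the filled orbital of the azide would then pair with the empty orbital of the alkene. The barrier should rise as the aryl group drains density from N4 and N3. The 4-chlorophenyl group was expected to drain only mildly. The pentafluorophenyl group should drain strongly and lower the filled orbital of the azide. The forecaster thought that the ortho fluorines would twist the aryl ring and add a cost at the transition state. It concluded that the 4-chlorophenyl azide would have the lower barrier. It judged that a lowered empty orbital on the pentafluorophenyl azide would offset part of the gap.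

Now the barriers. What follows is electronic energy at ωB97M-V/def2-TZVP on geometries from B3LYP-D3(BJ)/def2-SVP in the gas phase, with each barrier counted from the separated molecules, wherever nothing else is named. The blind forecast that the 4-chlorophenyl member would have the lower barrier does not hold: the barrier in electronic energy above the separated molecules at ωB97M-V/def2-TZVP//B3LYP-D3(BJ)/def2-SVP in the gas phase for the 4-chlorophenyl member, 19.7 kcal/mol, is higher than that for the pentafluorophenyl member, 17.3 kcal/mol. As for the size of the gap, the blind forecast of 2.0 kcal/mol for the gap by which the 4-chlorophenyl member would lie below the other, both barriers taken in electronic energy above the separated molecules at ωB97M-V/def2-TZVP//B3LYP-D3(BJ)/def2-SVP in the gas phase, came out 4.4 kcal/mol too large. Side by side, the barrier in electronic energy above the separated molecules at ωB97M-V/def2-TZVP//B3LYP-D3(BJ)/def2-SVP in the gas phase of the pentafluorophenyl member lies 2.4 kcal/mol below that of the 4-chlorophenyl member.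

Next, the transition states. By bond order is meant the Wiberg bond order in the IAO basis, by charge the IAO charge, at B3LYP-D3(BJ)/def2-SVP. The aryl group stands on N4. The bond to ask about next is N4-C6, then N3-C9, along with the charges at their ends. The two members are about the same in the mean share of their change in bond order that the two forming bonds have made, the charge on N4, the charge on N3, the charge on C6, the charge on C9 and the synchronicity, all at the transition state. Along the path, the transition state is central in both members.

The step ends at the product, `C[C@]12N=NN(c3c(F)c(F)c(F)c(F)c3F)[C@@]1(C)C(=O)OC2=O` for the pentafluorophenyl member. The reaction energy in electronic energy between the separate, relaxed molecules of the two sides at ωB97M-V/def2-TZVP//B3LYP-D3(BJ)/def2-SVP in the gas phase for the pentafluorophenyl member, -22.0 kcal/mol, is lower than that for the 4-chlorophenyl member, -20.4 kcal/mol. Back to the barriers, the barrier in electronic energy above the separated molecules at B3LYP-D3(BJ)/def2-SVP in the gas phase for the 4-chlorophenyl member, 13.8 kcal/mol, is higher than that for the pentafluorophenyl member, 11.1 kcal/mol.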